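The forecaster's first thought on seeing the structures was that a four-carbon diene would close a ring with a carbonyl compound. I follow that thought before I look at any result.

I read the drawing myself. Partner A is `[CH2:2]=[C:7](C)[C:9](=[CH2:5])CC`, which bears C2, C5, C7 and C9, and partner B is `[CH2:1]=[O:4]`, which bears C1 and O4. In the product `CC[C:9]1=[C:7](C)[CH2:2][CH2:1][O:4][CH2:5]1` a six-membered ring stands, with one oxygen in it. C2-C1 forms. C5-O4 forms. C7 carries the methyl group and C9 the ethyl group, and in the drawn product C7-C9 rises to a double bond, while C2-C7, C5-C9 and C1-O4 drop to single bonds. I commit to that bookkeeping and move on.

Now the forecaster's reasoning on the height of the climb. The forecaster reasoned that the carbonyl compound should be a small and fairly electrophilic partner. It reasoned that the two alkyl groups should make the diene electron-rich and should ease the climb. Against that, the forecaster thought a carbon-oxygen double bond would be a less willing partner than an activated alkene, and it thought the lack of any acid would leave the carbonyl group unactivated. From these two sides the forecaster expected a barrier of middling height.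

Next, the geometry as it was pictured. The forecaster argued that the diene end should bond preferentially to the carbonyl carbon, so that the carbon-carbon contact should be the tighter of the two. The contact to oxygen was expected to trail and to be noticeably longer. On the place of the saddle point, the forecaster reasoned that the release of energy should pull it toward the starting side, and it judged that the partial bonding at the carbon-carbon contact should push it back. The call was central.

That is all the forecast I need. Now I go through the calculation, item by item.

Geometry comes before energy. At the optimised saddle point I find a C2-C1 distance of 2.01 Å at the transition state. On this contact, the forecast of 2.02 Å for C2-C1 was 0.01 Å too long, which counts as a hit. I take the other forming bond next. The same structure has a C5-O4 distance of 2.10 Å. The forecast of 2.30 Å for C5-O4 was 0.20 Å too long.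

A check on the saddle point itself: the vibrational analysis yields a single imaginary frequency of 549i cm-1. Within that motion, of the stretching of the two forming bonds in the imaginary mode, C2-C1 makes up 68%.

How far have the bonds come? I need a convention: by bond order is meant the Wiberg bond order in the IAO basis, by charge the IAO charge, at B3LYP-D3(BJ)/def2-SVP. With that fixed, C2-C1 has covered 48% of the way to its product bond order at the transition state, and C5-O4 has covered 32% of the way to its product bond order. I also note that on average the two forming bonds stand at 40% of their change in bond order. As to where the saddle point lies, the blind forecast that the transition state would be central holds: the transition state is central.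

Charge is the next thing I ask about. Between the two molecules, partner A has given up 0.23 e of charge at the transition state. The frontier orbitals go with this question, and the gap from the HOMO of partner B to the LUMO of partner A at B3LYP-D3(BJ)/def2-SVP, 7.0 eV, is larger than the gap from the HOMO of partner A to the LUMO of partner B at B3LYP-D3(BJ)/def2-SVP, 5.1 eV.

Now energy. The convention again comes before anything else: energies are given in electronic energy with zero-point energy at ωB97M-V/def2-TZVP//B3LYP-D3(BJ)/def2-SVP in the gas phase, unless something else is named, and a barrier is counted from the separated molecules.

What does it cost to bend the two molecules into shape? For this split, the 24.7 kcal/mol of electronic energy to distort partner A, the 11.6 kcal/mol of electronic energy to distort partner B and the electronic interaction energy of -20.3 kcal/mol between them add up to the barrier of 16.0 kcal/mol in electronic energy above the separated molecules at B3LYP-D3(BJ)/def2-SVP in the gas phase.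

Does a surrounding medium matter for the climb? I try the polar one: going from the gas phase to the SMD (solvation model based on density) continuum model of acetonitrile at B3LYP-D3(BJ)/def2-SVP, in electronic energy, moves the barrier, counted from the separated molecules, by 0.7 kcal/mol, which counts as about the same.

Where does the path end? The ring closure comes with a reaction energy in electronic energy with zero-point energy between the separate, relaxed molecules of the two sides at ωB97M-V/def2-TZVP//B3LYP-D3(BJ)/def2-SVP in the gas phase that comes to -26.8 kcal/mol.

One number is left, the one the forecast committed to. I look at one other functional on the way, which yields a barrier of 23.8 kcal/mol in electronic energy with zero-point energy above the separated molecules at M06-2X/6-311+G(d,p)//B3LYP-D3(BJ)/def2-SVP in the gas phase. The reference method arrives at a barrier of 24.6 kcal/mol in electronic energy with zero-point energy above the separated molecules at ωB97M-V/def2-TZVP//B3LYP-D3(BJ)/def2-SVP in the gas phase. Set against this value, the blind forecast of 21.0 kcal/mol for the barrier in electronic energy with zero-point energy above the separated molecules at ωB97M-V/def2-TZVP//B3LYP-D3(BJ)/def2-SVP in the gas phase was 3.6 kcal/mol too low.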